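Start with what you can read off the drawing, an ethyl group on the nitrogen of a three-membered ring: `C[CH2:1][N:4]1C[CH2:8]1>>C[CH-:1][N+:4]1=[CH:8]C1.[H][H]`. Sorted by what happens to the bonds, this step stands with steps that start from one molecule, from two public data sets, recomputed at one level, in which likewise a hydrogen-hydrogen bond forms, two carbon-hydrogen bonds break and a carbon-nitrogen single bond becomes a double bond. In the steps of one class the same bonds change and the same ones share an atom; the members have at most 7 non-hydrogen atoms.

What do you have on the left? One molecule, a tertiary amine whose nitrogen N4 carries three carbons: the methylene carbon C1 of the ethyl group and the two ring carbons, C8 among them. What sits on C1? A methyl group, N4 and two hydrogens, one of them H1. And on C8? N4, the other ring carbon and two hydrogens, one of them H8. You are looking at two carbons, both bonded to N4, each of which gives up one hydrogen.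

Which bonds change? C1-H1 breaks and C8-H8 breaks. The two hydrogens join: H1-H8 forms, and dihydrogen is the second product. What is new in the other product? C1 now bears the methyl group, one hydrogen and a formal negative charge. N4 bears a formal positive charge. C8 keeps one hydrogen and is drawn with a double bond to N4 inside the ring.

The two barriers are taken from the minimum at the reactant end of the path; one level serves throughout, B3LYP-D3(BJ)/def2-SVP, for geometries and harmonic frequencies too; free energies are for an ideal gas at 1 atm, 298.15 K; in this class one molecule passes through the saddle point. A Gibbs free energy of activation adds to the electronic barrier the changes in zero-point energy, thermal enthalpy and, times minus the temperature, entropy. For this step the calculation gives 80.1 kcal/mol in electronic energy and 73.7 kcal/mol in free energy: its correction is -6.4 kcal/mol. By itself the entropy term is -0.2 kcal/mol: on one molecule's way to the saddle point, translation and nearly all rotation stay as they were. -5.8 kcal/mol is the median correction over 40 of the class's steps, and -6.7 kcal/mol to -4.6 kcal/mol holds four in five of them; the step told here lies inside that range. Taking 5.8 kcal/mol off the electronic barrier of each of these steps gave the one in free energy to within 1.2 kcal/mol in at least four cases in five: the margin to keep. Checked on this step itself: 74.3 kcal/mol from the rule, 73.7 kcal/mol from the calculation, a distance of 0.6 kcal/mol, inside the margin. On the same geometries the more reliable ωB97M-V/def2-TZVP gives this step an electronic barrier of 89.2 kcal/mol.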